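`[Rh+2:4]<-1<-2<-3<-4(<-[n:3]5c(O)nc6c(c(c(cc6c5-c5[cH:1]cccc5)C)C)C#N)([O:2]C(C)=[O:6])<-[c]5(C)[c]1([c-]4(C)[c]3(C)[c]25C)C`

The fused frame stays the same on both sides. One six-membered ring holds two nitrogens with a hydroxyl group between them, and the benzene ring fused to it carries a cyano group and two methyl groups. Rh4-N3 also stays in place. I write the step out. `[Rh+2:4]<-1<-2<-3<-4(<-[n:3]5c(O)nc6c(c(c(cc6c5-c5[cH:1]cccc5)C)C)C#N)([O:2]C(C)=[O:6])<-[c]5(C)[c]1([c-]4(C)[c]3(C)[c]25C)C>>[Rh+2:4]<-1<-2<-3<-4<-5([c:1]6c(-c7c8c(nc([n:3]71)O)c(C#N)c(C)c(c8)C)cccc6)(<-[c]1([c]2(C)[c]3([c]5([c-]14C)C)C)C)<-[O:2]=C([OH:6])C`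

The step is a carbon-hydrogen cleavage at rhodium in which a bound carboxylate takes the hydrogen. At the start Rh4 carries pentamethylcyclopentadienyl and acetate. N3 gives the metal a further hold, and a phenyl ring sits on the carbon next to N3. C1 belongs to that phenyl ring, one atom along from the carbon that joins it to the frame.

The source of both geometries and energies is OrbMol v2, a neural network potential. The whole is a singly charged cation, computed without a counterion. By the drawing, Rh4-C1 and H1-O6 form, and C1-H1 breaks.

At the end, Rh4, C1, N3 and the two carbons linking them form a five-membered ring. O2 still holds the metal, now as the carbonyl oxygen of acetic acid. O6 is the arm that starts off the metal. The start is the form with one carboxylate arm free, and the cost of getting there from the chelate is not counted.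

The drawing leaves me with questions. How far has C1 come toward the metal at the top? How far has H1 gone from C1 toward O6? Does H1 travel in a line between those two atoms? Does O2 loosen its hold on the metal? Does the new ring already have its shape at the top? How tall is the barrier, and where does the end lie?

I take the moving atoms first. Rh4-C1 is 2.24 Å at the top, against 2.69 Å at the outset and 2.05 Å at the finish. C1-H1 is 1.09 Å at the outset and 1.35 Å at the top. H1-O6 is 1.30 Å at the top and 0.98 Å at the finish. The angle C1-H1-O6 is 165° at the top.

Now I turn to the atoms around the metal. At the outset Rh4-O2 is 2.04 Å, at the top 2.10 Å, at the finish 2.18 Å. At the top Rh4-N3 reads 2.12 Å; it is 2.13 Å at the outset and 2.10 Å at the finish. The angle O2-Rh4-C1 is 101° at the top. At the top the angle N3-Rh4-C1 is 76°, at the finish 78°.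

The energies come last. OrbMol v2 aims to copy ωB97M-V/def2-TZVPD, and a small network trained at this level on like steps corrected the electronic energies. Zero-point energy is left out of the electronic energies, and a hydrogen moves in this step.

Gas-phase electronic energy is meant, measured from the starting minimum. The path crosses a saddle point 8.9 kcal/mol above the start. The path started from a single starting conformer. The end lies 3.5 kcal/mol below the start. My last figure is 12.4 kcal/mol for the reverse step.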